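Read the groups off the drawing: `C[C:4]([CH3:3])=[C:7](C)[CH-:10][N+:9]#[C:1]c1ccc(Cl)cc1>>C[C:4](=[CH2:3])/[C:7](C)=[CH:10]\[N:9]=[CH:1]\c1ccc(Cl)cc1`. A para-chlorophenyl group sits on C1, a methyl group sits on C7, and two methyl groups sit on C4, one of which is C3, the carbon that carries H3.

The step drawn here, read from left to right, is a [1,6] shift of hydrogen from a methyl group, cis to the dipole on the far carbon of the vinyl group, to the nitrile carbon of a C-vinyl nitrile ylide, giving a 2-azatriene.

The reactant is a neutral molecule with two formal charges: plus on N9 and minus on C10. N9 is triply bonded to C1 on one side and singly bonded to C10 on the other. C10 carries one hydrogen and is bonded to C7, and C7 is double-bonded to C4. These two carbons form the vinyl group on C10, with C4 as its far carbon. The reacting atoms lie along a chain of six atoms: C3, C4, C7, C10, N9 and C1. H3 starts at one end of that chain and finishes at the other: H3-C3 breaks and H3-C1 forms, in the same step.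

The product is a neutral azatriene, and both formal charges are gone. C3-C4 rises to a double bond, which makes C3 a methylene end. C7-C10 rises to a double bond, and C4-C7 drops to a single bond. The triple bond at N9 is now a double bond to C1. C1 bears the former H3 and the para-chlorophenyl group.

Geometries from B3LYP-D3(BJ)/def2-SVP; on them electronic energies in the gas phase, barriers from the reactant at its lowest located minimum. Between B3LYP-D3(BJ)/def2-SVP and ωB97M-V/def2-TZVP this step's barrier moves by +3.0 kcal/mol: from 11.5 kcal/mol to 14.5 kcal/mol. The class's own record, 166 steps computed alike: a median move of +2.8 kcal/mol, eight of ten from +2.0 kcal/mol to +3.6 kcal/mol: this step lies inside that span. What carries over to a next step computed alike is the barrier at B3LYP-D3(BJ)/def2-SVP plus the class's median, with an allowance of 0.8 kcal/mol, as an estimate of the barrier at ωB97M-V/def2-TZVP: of the steps counted, eight of ten or more bear that out. If nothing is added, this step's barrier at B3LYP-D3(BJ)/def2-SVP is 3.0 kcal/mol off the one at ωB97M-V/def2-TZVP; the median puts the sum at 14.3 kcal/mol, a distance of 0.2 kcal/mol: within the allowance. This step belongs to the 166 steps counted.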